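All the forecaster could see was the drawing of the step, the bonds that change, the level and the medium; no number from the calculation reached it. The step as drawn is `C[N-:8][N+:2]#[C:1]C(F)(F)F.COC(=O)O[CH:7]=[C:6](C)C>>COC(=O)O[C@H:7]1[C:1](C(F)(F)F)=[N:2][N:8](C)[C:6]1(C)C`. The step drawn here, read from left to right, is a 1,3-dipolar cycloaddition of a nitrile imine to an alkene. Partner A is `C[N-:8][N+:2]#[C:1]C(F)(F)F`, which bears C1, N2 and N8, and partner B is `COC(=O)O[CH:7]=[C:6](C)C`, which bears C6 and C7.

Read off the drawing, partner A is a chain of three atoms, with a triple bond between C1 and N2, a positive charge on N2 and a negative charge on N8. C1 carries a trifluoromethyl group and N8 a methyl group. Partner B has one carbon-carbon double bond, C7-C6. C7 carries the carbonate oxygen and C6 two methyl groups. The new bonds are C1-C7 and N8-C6, and they close a five-membered ring. C7-C6 drops to a single bond. In the product, C1 and N2 are joined by a double bond, and N8 is bonded to N2, to C6 and to its methyl group.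

The forecaster reasoned that the trifluoromethyl group made C1 the electrophilic end of partner A. It thought that the contact at C1 should therefore be the stronger one. It reasoned that C7 should be the easier end to reach, while the two methyl groups on C6 should get in the way of N8. The forecaster expected a shorter C1-C7 and a longer N8-C6 at the transition state.

For the barrier, the forecaster argued that nitrile imines should be reactive dipoles with a small frontier gap, and that the trifluoromethyl group should lower the acceptor orbital of partner A further. It reasoned that both points should ease the climb. Against that, it reasoned that the carbonate should be a weaker donor than an ether, that the methyl groups on C6 should add a cost at N8-C6, and that the bending of partner A should cost energy too. It judged that these effects should balance at one figure for the barrier. The forecaster reasoned that the transition state should be early, with both forming bonds still long and partner A only partly bent.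

Now the calculation. It locates a saddle point with a single imaginary frequency of 328i cm-1. In that mode, C1-C7 makes up 61% of the stretching of the two forming bonds in the imaginary mode, and N8-C6 makes up 39% of the stretching of the two forming bonds in the imaginary mode.

The carbon-carbon contact comes out with C1-C7 at 2.28 Å at the transition state. The forecast of 2.20 Å for C1-C7 is 0.08 Å shorter than the calculated value and counts as a hit. On the nitrogen side the optimised structure has N8-C6 at 2.47 Å; the forecast of 2.55 Å for N8-C6 is 0.08 Å longer than the calculated value and counts as a hit. For scale, the ring closes with C1-C7 at 1.51 Å at the product end of the path and N8-C6 at 1.49 Å.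

How far have the bonds come at the saddle point? For this question, by bond order is meant the Wiberg bond order in the IAO basis, by charge the IAO charge, at B3LYP-D3(BJ)/def2-SVP. The new bonds stand at a C1-C7 bond order of 0.26 at the transition state and an N8-C6 bond order of 0.19. The old alkene link shows a C7-C6 bond order of 1.57. C1-C7 has made 27% of its change in bond order, and N8-C6 has made 20% of its change in bond order. On average the two forming bonds stand at 23% of their change in bond order. Where does that place the saddle point on the path? The blind forecast that the transition state would be early holds: this is an early transition state. Along the path the bonds change in one stage. The two forming bonds come with a synchronicity of 0.85 at the transition state.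

One convention before the energies: unless the sentence names something else, read every energy as electronic energy at ωB97M-V/def2-TZVP on geometries from B3LYP-D3(BJ)/def2-SVP in the gas phase and every barrier as measured from the separated molecules. Over the whole step the calculation arrives at a -73.3 kcal/mol reaction energy in electronic energy between the separate, relaxed molecules of the two sides at ωB97M-V/def2-TZVP//B3LYP-D3(BJ)/def2-SVP in the gas phase.

A look at the frontier orbitals of the separate partners comes next. Partner B offers the HOMO of partner B at -6.4 eV at B3LYP-D3(BJ)/def2-SVP, and partner A offers the LUMO of partner A at -1.4 eV at B3LYP-D3(BJ)/def2-SVP. The gap from the HOMO of partner B to the LUMO of partner A at B3LYP-D3(BJ)/def2-SVP, 4.9 eV, is smaller than the gap from the HOMO of partner A to the LUMO of partner B at B3LYP-D3(BJ)/def2-SVP, 7.2 eV.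

Then the price of bending each partner into place. The electronic distortion energy of partner B at B3LYP-D3(BJ)/def2-SVP in the gas phase, 5.8 kcal/mol, is smaller than that of partner A, 12.8 kcal/mol. The 12.8 kcal/mol of electronic energy to distort partner A, the 5.8 kcal/mol of electronic energy to distort partner B and the electronic interaction energy of -15.9 kcal/mol between them add up to the barrier of 2.7 kcal/mol in electronic energy above the separated molecules at B3LYP-D3(BJ)/def2-SVP in the gas phase.

The second barrier figure of the calculation is a 7.9 kcal/mol barrier in electronic energy above the separated molecules at ωB97M-V/def2-TZVP//B3LYP-D3(BJ)/def2-SVP in the gas phase. The blind forecast of 12.0 kcal/mol for the barrier in electronic energy above the separated molecules at ωB97M-V/def2-TZVP//B3LYP-D3(BJ)/def2-SVP in the gas phase lies 4.1 kcal/mol over the calculated value.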